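Which bonds are made and broken in `C[CH2:3][OH:1].COC[N:7]=[CH2:8]>>C[CH:3]=[O:1].COC[NH:7][CH3:8]`, and between which atoms?

The step drawn here, read from left to right, is an uncatalysed transfer of two hydrogens from an alcohol to an imine.

The bonds H3-C8 and H1-N7 form; H3-C3 and O1-H1 break. The alcohol is ethanol: C3 carries a methyl group, O1 and two hydrogens, one of them H3, and O1 carries H1. The imine has its double bond between N7 and C8; C8 is a methylene end, and N7 bears a methoxymethyl group. C3-O1 rises to a double bond, and ethanol becomes acetaldehyde. C8-N7 drops to a single bond, and the imine becomes an amine in which N7 bears the former H1, the methoxymethyl group and C8, a methyl carbon that holds the former H3. Both hydrogens leave adjacent atoms of ethanol and land on adjacent atoms of the imine.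

Barriers are heights above the separated molecules; one level serves throughout, B3LYP-D3(BJ)/def2-SVP, and the energies are electronic; the structures are the gas-phase ones throughout, and a solvent model is laid on them in single-point calculations. For this step a barrier of 16.8 kcal/mol in the gas phase stands beside one of 18.6 kcal/mol in a conductor-like polarizable continuum model of acetonitrile: a change of +1.8 kcal/mol. Among the steps counted for the class, 167 in all, the shift of the barrier has +1.3 kcal/mol as its median and +0.6 kcal/mol to +1.9 kcal/mol as the span of eight in ten; this step, itself counted, lies within that span. Where a further step of this class comes in, to get the barrier in the conductor-like model of acetonitrile, add 1.3 kcal/mol to the one in the gas phase, plus or minus 0.7 kcal/mol, the span's greatest distance from the median; the margin is on the shift alone, not on how true the continuum model is; more than half of the median shift is margin here (0.7 kcal/mol of 1.3 kcal/mol): the direction carries to a further step, the size much less so. Carried out on this step, the rule gives 16.8 kcal/mol plus 1.3 kcal/mol, that is 18.1 kcal/mol; computed in the conductor-like model of acetonitrile, the barrier is 18.6 kcal/mol, and that leaves 0.5 kcal/mol, inside the margin; the barrier in the gas phase, left as it is, lies 1.8 kcal/mol from the value computed in the conductor-like model of acetonitrile. With the geometries unchanged, a better level, ωB97M-V/def2-TZVP, gives this step a gas-phase barrier of 28.4 kcal/mol.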